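`C[C:1](=O)[CH:7](C)/[N:8]=[C:9](\C)N`

A ring of four reacting atoms at the saddle point, C1, C7, N8 and C9, is the place where the bonds change in `C[C:1](=O)[CH:7](C)/[N:8]=[C:9](\C)N>>C[C:1](=O)[C:9](C)(N)/[N:8]=[CH:7]/C`. What changes in this step is this: a carbon-carbon bond forms, a carbon-carbon bond breaks, a carbon-nitrogen single bond becomes a double bond and a carbon-nitrogen double bond becomes a single bond; the class of this step holds steps that start from one molecule, taken from two public data sets and computed anew, that share one pattern of such changes with it. Membership goes by the changing bonds and by which of them share an atom, not by what else the molecule bears; the largest member has 10 non-hydrogen atoms.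

The reactant is an open chain of nine non-hydrogen atoms. C1 is the carbonyl carbon of an acetyl group, with its methyl group and its doubly bonded oxygen, and a single bond joins it to C7. C7 carries one hydrogen, a methyl group and N8. N8 stands in a double bond to C9, and C9 carries a methyl group and an amino group. The two carbons C7 and C9 are both bonded to N8, and the acetyl group is attached to C7 alone. The acetyl group changes its carbon in this step: C7-C1 breaks and C1-C9 forms, a shift of C1 from C7 to C9 across N8. In the same step C7-N8 rises to a double bond and C9-N8 drops to a single bond. The product is an open-chain isomer of the reactant. C9 in it has four non-hydrogen neighbours: the acetyl carbon C1, a methyl group, the amino group and N8. C7 bears one hydrogen and a methyl group beside its new double bond to N8.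

One level throughout, B3LYP-D3(BJ)/def2-SVP, geometries and harmonic frequencies included; 298.15 K, an ideal gas at 1 atm; in this class one molecule passes through the saddle point; each barrier is taken from the minimum at the reactant end of the path. The Gibbs free energy of activation is the electronic barrier plus the changes in zero-point energy and thermal enthalpy, plus the entropy term, which is minus the temperature times the change in entropy. This step's barrier is 76.3 kcal/mol in electronic energy and 73.8 kcal/mol in free energy: a correction of -2.5 kcal/mol. Among 139 steps of this class the correction runs from -4.0 kcal/mol to -0.6 kcal/mol in four cases of five, with -2.2 kcal/mol as its median; the step told here lies inside that range. For a further step of the class: its electronic barrier less 2.2 kcal/mol, margin 1.8 kcal/mol: enough in at least four of five counted steps. The rule's answer for this step is 74.1 kcal/mol, the calculated barrier 73.8 kcal/mol; they part by 0.3 kcal/mol: inside the margin.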